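`Clc1cccc([C@H:2]([CH:4]=[CH2:6])[S:1][C:7]#[N:5])c1`

N5-C6 has to be made and S1-C2 has to be broken in `Clc1cccc([C@H:2]([CH:4]=[CH2:6])[S:1][C:7]#[N:5])c1>>Clc1cccc(/[CH:2]=[CH:4]/[CH2:6][N:5]=[C:7]=[S:1])c1`.

As drawn, from left to right, this step is a [3,3]-sigmatropic rearrangement of an allylic cyanate or thiocyanate to an isocyanate or isothiocyanate.

The reactant is an allylic thiocyanate: C2 carries one hydrogen, a phenyl ring with chlorine meta to C2, and S1, and it is a stereocentre as drawn. C2 is also bonded to C4, which is joined by a double bond to the terminal methylene carbon C6. S1 is bonded to C7, the carbon of a cyano group with N5 as its nitrogen. The product is an isothiocyanate, in which N5 is bonded to C6 and the chain of C6, C4 and C2 ends in the aryl ring. C2-C4 rises to a double bond, trans as drawn, and C4-C6 drops to a single bond. In the sulfur-carbon-nitrogen unit, C7-S1 rises to a double bond, and N5-C7, triple in the reactant, is drawn double in the product. C2 is now an alkene carbon with one hydrogen and the ring, and the stereocentre of the reactant is gone. C6 is a methylene group between C4 and N5.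

The comparison is of electronic energies in the gas phase; one set of geometries, optimised at B3LYP-D3(BJ)/def2-SVP, serves both levels; a reaction energy is the difference between the reactant and the product, each at its lowest located minimum. From B3LYP-D3(BJ)/def2-SVP to ωB97M-V/def2-TZVP this step's reaction energy goes from -17.3 kcal/mol to -7.9 kcal/mol; the shift is +9.4 kcal/mol. In this class, with 378 steps counted, shifts run from +2.3 kcal/mol to +8.8 kcal/mol in eight cases of ten, with a median of +5.6 kcal/mol; among those counted, this step lies over that span. On a further step of the class, the class's rule gives its reaction energy at ωB97M-V/def2-TZVP as the one at B3LYP-D3(BJ)/def2-SVP plus 5.6 kcal/mol; the margin is 3.3 kcal/mol, as far as that span reaches from the median; that margin is on the change of level alone. This step by the rule: -17.3 kcal/mol plus 5.6 kcal/mol comes to -11.7 kcal/mol; the value computed at ωB97M-V/def2-TZVP is -7.9 kcal/mol; 3.8 kcal/mol apart, outside the margin.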